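Start with what has to be made and broken in `Fc1cc(F)cc([C:4]#[CH:1])c1.C[S:7][OH:2]>>C[S@:7]([C:4](c1cc(F)cc(F)c1)=[CH2:1])=[O:2]`: C1-H2 and C4-S7 are the two new bonds, and O2-H2 breaks. The step drawn here, read from left to right, is a syn addition of a sulfenic acid to an alkyne over five centres, giving the vinyl sulfoxide. On the left stand two molecules. The alkyne `[CH:1]#[C:4]c1cc(F)cc(F)c1` is a benzene ring with a terminal alkyne on it and two fluorines, each meta to the ring carbon that bears the alkyne. C4 is the inner alkyne carbon, joined to that ring, and C1 is the outer one, carrying one hydrogen of its own. The partner, `C[S:7][OH:2]`, is the sulfenic acid: S7 carries a methyl group and O2, and O2 carries H2. On the right stands one molecule, `[CH2:1]=[C:4](c1cc(F)cc(F)c1)[S@@:7](C)=[O:2]`. H2 passes from O2 to C1, which ends up as a methylene end with two hydrogens. C4 carries the ring, C1 and S7, with no hydrogen on it. C1-C4, a triple bond on the left, is drawn as a double bond on the right. S7 carries the methyl group, C4 and O2, with O2 drawn doubly bonded to it, and S7 is drawn as a stereocentre of one set configuration.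

By reaction energy is meant the difference between the separate, relaxed molecules of the two sides; both levels are run on one set of geometries, from B3LYP-D3(BJ)/def2-SVP; the comparison is of electronic energies in the gas phase. This step's reaction energy reads -19.1 kcal/mol at B3LYP/def2-SVP and -27.1 kcal/mol at B3LYP-D3(BJ)/def2-SVP: a shift of -8.0 kcal/mol. For this class (289 counted steps), shifts run from -9.7 kcal/mol to -5.6 kcal/mol in eight cases of ten, with a median of -7.2 kcal/mol; this step, one of those counted, lies inside that span. For a further step of this class, its reaction energy at B3LYP/def2-SVP less 7.2 kcal/mol stands for the one at B3LYP-D3(BJ)/def2-SVP, allowing 2.5 kcal/mol (how far the span above reaches from its median); the margin is on the shift between the two levels alone, not on how accurate either level is. Worked on this step, -19.1 kcal/mol less 7.2 kcal/mol makes -26.3 kcal/mol, against -27.1 kcal/mol at B3LYP-D3(BJ)/def2-SVP; 0.8 kcal/mol apart, inside the margin.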